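Seeing the two structures, the forecaster thought of selenium and its oxygen. The step as drawn is `C[Se@@:8]([CH2:9][C:2](c1ccc(F)cc1)=[CH2:6])=[O:7]>>C[Se:8][O:7][CH2:6][C:2](c1ccc(F)cc1)=[CH2:9]`.

The step drawn here, read from left to right, is a [2,3]-sigmatropic rearrangement of an allylic sulfoxide or selenoxide (the Mislow-Evans type).

What do the drawings themselves say? In the reactant, Se8 carries a methyl group, O7 and C9. C9 is joined to C2, and C2 carries the fluorophenyl ring and a double bond to C6. In the product, O7 stands between Se8 and C6. C6-O7 forms and C9-Se8 breaks. C2-C9 rises to a double bond, and C6-C2 drops to a single bond. Se8, O7, C6, C2 and C9 are the reacting atoms, and they form a ring of five atoms at the transition state.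

What should make this step easy or hard? The forecaster reasoned that selenium would form long, weak bonds to carbon. It reasoned that C9-Se8 should stretch easily. The forecaster assumed that the polarized oxygen would be eager to bond to C6. The forecaster judged that the methyl group on selenium should be a spectator. It judged that the fluorophenyl ring on C2 would neither greatly help nor greatly hurt the transition state. It reasoned that a weak carbon-selenium bond and a semipolar selenium-oxygen bond would give way to a strong carbon-oxygen single bond and a selenium-oxygen single bond. The forecaster concluded that the step should be clearly exothermic. The forecaster inferred a figure for the barrier from that easy stretch and that release of energy.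

What should the transition state look like? The forecaster pictured C6-O7 as still long, since oxygen attack on an alkene carbon should lag at an early saddle. It pictured C9-Se8 as stretched only moderately from its starting length. The forecaster concluded that an exothermic step should pull the saddle toward the reactant side. It concluded that both bonds would have made only partial progress and that the transition state would be early.

How high is the climb? Here the calculation takes over, and the level is ωB97M-V/def2-TZVP//B3LYP-D3(BJ)/def2-SVP in the gas phase and the energies are given in electronic energy, unless something else is named; a barrier is counted from the minimum at the reactant end of the path. Between the two ends of the step it finds a reaction energy in electronic energy between the minima at the two ends of the path at ωB97M-V/def2-TZVP//B3LYP-D3(BJ)/def2-SVP in the gas phase that comes to -15.5 kcal/mol. The climb itself comes out as a barrier of 15.6 kcal/mol in electronic energy above the minimum at the reactant end of the path at ωB97M-V/def2-TZVP//B3LYP-D3(BJ)/def2-SVP in the gas phase. The blind forecast of 14.0 kcal/mol for the barrier in electronic energy above the minimum at the reactant end of the path at ωB97M-V/def2-TZVP//B3LYP-D3(BJ)/def2-SVP in the gas phase lies 1.6 kcal/mol under the calculated value and counts as a hit.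

What does the new bond look like on the way? The computed geometries have C6-O7 at 1.43 Å at the product end of the path and C6-O7 at 2.12 Å at the transition state. The forecast of 2.15 Å for C6-O7 is 0.03 Å longer than the calculated value and counts as a hit.

And the bond that breaks? The optimised structures carry C9-Se8 at 2.06 Å at the reactant end of the path and C9-Se8 at 2.49 Å at the transition state. On this stretch, the forecast of 2.40 Å for C9-Se8 is 0.09 Å shorter than the calculated value and counts as a hit.

How far has the electronic reorganisation gone at the saddle point? By bond order is meant the Wiberg bond order in the IAO basis, by charge the IAO charge, at B3LYP-D3(BJ)/def2-SVP. Selenium comes with Se8 with a charge of 1.06 e at the reactant end of the path and Se8 with a charge of 0.76 e at the transition state. Its oxygen partner comes with O7 with a charge of -0.86 e at the reactant end of the path and O7 with a charge of -0.72 e at the transition state.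

The bonds named in the drawing give the remaining measure. The two that form and break appear as C6-O7 with a bond order of 0.33 and C9-Se8 with a bond order of 0.43. The carbon chain between them has C2-C9 with a bond order of 1.36 and C6-C2 with a bond order of 1.47. The link from selenium to oxygen stands as Se8-O7 with a bond order of 1.17.

Where does that place the saddle point on the path? C6-O7 stands at 33% of its change in bond order, and C9-Se8 stands at 44% of its change in bond order. On average the two forming and breaking bonds stand at 38% of their change in bond order. The blind forecast that the transition state would be early holds: the saddle point is early.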